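`COC(=O)C[C:8]1=[CH:4][CH:1]=[CH:2][C@H:6]1[B:7](C)C`

The question is what "the barrier" of the step below amounts to, and how the quoted number depends on the level of theory and the medium.

In the five-membered ring of the reactant, C6 carries a hydrogen and the dimethylboryl group B7, and its ring neighbour C8 carries the side chain, a methylene group bearing the methyl ester. The reaction as drawn is `COC(=O)C[C:8]1=[CH:4][CH:1]=[CH:2][C@H:6]1[B:7](C)C>>COC(=O)C[C@:8]1([B:7](C)C)[CH:4]=[CH:1][CH:2]=[CH:6]1`. The B7-C8 bond forms and the B7-C6 bond breaks, so boron ends on the neighbouring ring carbon. C6 holds four single bonds at the start, C8 holds four single bonds at the end, and the side chain stays on C8. The ring keeps its five atoms. In the same step, as drawn, C8-C4 drops to a single bond, C4-C1 rises to a double bond, C1-C2 drops to a single bond and C6-C2 rises to a double bond.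

As drawn, from left to right, this step is a [1,5]-sigmatropic shift of a boryl group around a cyclopentadiene ring.

How high is the saddle point between the two minima? How much does that height move when the method for the energy changes, and when a continuum medium comes in? Where does the path end, relative to its start?

The level is ωB97M-V/def2-TZVP//B3LYP-D3(BJ)/def2-SVP in the gas phase and the energies are given in electronic energy, unless something else is named; a barrier is counted from the minimum at the reactant end of the path. The step has a barrier of 5.7 kcal/mol in electronic energy above the minimum at the reactant end of the path at ωB97M-V/def2-TZVP//B3LYP-D3(BJ)/def2-SVP in the gas phase.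

The next question is how the height depends on the method used for the energy. With the saddle point and the minima on both sides kept as optimised at B3LYP-D3(BJ)/def2-SVP, the barrier in electronic energy above the minimum at the reactant end of the path in the gas phase comes to 6.9 kcal/mol at B3LYP-D3(BJ)/def2-SVP, 7.1 kcal/mol at B3LYP/6-31G(d), 5.4 kcal/mol at M06-2X/6-311+G(d,p), 4.2 kcal/mol at PBE0-D3(BJ)/def2-TZVP and 5.7 kcal/mol at ωB97M-V/def2-TZVP. Each shift is then taken against the level of the geometries. Going from B3LYP-D3(BJ)/def2-SVP to B3LYP/6-31G(d)//B3LYP-D3(BJ)/def2-SVP, in electronic energy in the gas phase, moves the barrier, counted from the minimum at the reactant end of the path, by 0.2 kcal/mol, which counts as about the same. Next, going from B3LYP-D3(BJ)/def2-SVP to M06-2X/6-311+G(d,p)//B3LYP-D3(BJ)/def2-SVP, in electronic energy in the gas phase, lowers the barrier, counted from the minimum at the reactant end of the path, by 1.5 kcal/mol. A further comparison is that going from B3LYP-D3(BJ)/def2-SVP to PBE0-D3(BJ)/def2-TZVP//B3LYP-D3(BJ)/def2-SVP, in electronic energy in the gas phase, lowers the barrier, counted from the minimum at the reactant end of the path, by 2.7 kcal/mol.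

Last comes the medium, with the level held at that of the geometries. Going from the gas phase to a conductor-like polarizable continuum model of acetonitrile at B3LYP-D3(BJ)/def2-SVP, in electronic energy, moves the barrier, counted from the minimum at the reactant end of the path, by 0.1 kcal/mol, which counts as about the same, and going from the gas phase to the SMD (solvation model based on density) continuum model of acetonitrile at B3LYP-D3(BJ)/def2-SVP, in electronic energy, moves the barrier, counted from the minimum at the reactant end of the path, by 0.0 kcal/mol, which counts as about the same. Turning to the second solvent, going from the gas phase to a conductor-like polarizable continuum model of toluene at B3LYP-D3(BJ)/def2-SVP, in electronic energy, moves the barrier, counted from the minimum at the reactant end of the path, by 0.1 kcal/mol, which counts as about the same, and going from the gas phase to the SMD (solvation model based on density) continuum model of toluene at B3LYP-D3(BJ)/def2-SVP, in electronic energy, moves the barrier, counted from the minimum at the reactant end of the path, by 0.1 kcal/mol, which counts as about the same.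

That leaves where the step leads. The step has a reaction energy in electronic energy between the minima at the two ends of the path at B3LYP-D3(BJ)/def2-SVP in the gas phase that comes to 3.4 kcal/mol. The step shows a reaction energy in electronic energy between the minima at the two ends of the path at ωB97M-V/def2-TZVP//B3LYP-D3(BJ)/def2-SVP in the gas phase that comes to 2.5 kcal/mol.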